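In `CC/[CH:1]=[CH:8]/[N+](=O)[O-]` the alkene carbon C1 carries an ethyl group and its neighbour C8 carries the nitro group. The partner `[CH2:6]=[N+:2]=[N-:4]` is a chain of three atoms, with the methylene carbon C6 at one end and the nitrogen N4 at the other. In the product `CC[C@H:1]1[N:4]=[N:2][CH2:6][C@@H:8]1[N+](=O)[O-]` these atoms are joined in a five-membered ring: C6-C8 forms and N4-C1 forms in the same step, and C8-C1 and C6-N2 each drop to a single bond.

The forecaster reasoned that the nitro group brings the empty orbital of the alkene down in energy, so that its interaction with the filled orbital of the three-atom partner should be strong. A low barrier was therefore expected, below that of an alkene without such a group. The ethyl group on C1 was thought to hinder the closing bond to nitrogen slightly, and its electron donation was expected to count for little beside the nitro group. For the reaction energy the forecaster argued that two pi bonds would be traded for two sigma bonds, that the three-atom partner should be rich in energy, and that the new ring should be relaxed; a strongly negative value was expected.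

An energy needs a convention: what follows is electronic energy at ωB97M-V/def2-TZVP on geometries from B3LYP-D3(BJ)/def2-SVP in the gas phase wherever nothing else is named, with each barrier counted from the separated molecules. The saddle point then has a barrier of 12.8 kcal/mol in electronic energy above the separated molecules at ωB97M-V/def2-TZVP//B3LYP-D3(BJ)/def2-SVP in the gas phase. On this height, the blind forecast of 11.0 kcal/mol for the barrier in electronic energy above the separated molecules at ωB97M-V/def2-TZVP//B3LYP-D3(BJ)/def2-SVP in the gas phase came out 1.8 kcal/mol too low, which counts as a hit. For the balance between the two sides the computed result is a -39.3 kcal/mol reaction energy in electronic energy between the separate, relaxed molecules of the two sides at ωB97M-V/def2-TZVP//B3LYP-D3(BJ)/def2-SVP in the gas phase. The blind forecast of -42.0 kcal/mol for the reaction energy in electronic energy between the separate, relaxed molecules of the two sides at ωB97M-V/def2-TZVP//B3LYP-D3(BJ)/def2-SVP in the gas phase came out 2.7 kcal/mol too low.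

The same saddle point can be quoted in other kinds of energy. With the vibrations at their lowest level included, going from electronic energy to electronic energy with zero-point energy at B3LYP-D3(BJ)/def2-SVP in the gas phase raises the barrier, counted from the separated molecules, by 2.1 kcal/mol. The thermal terms lead to a barrier of 13.9 kcal/mol in enthalpy above the separated molecules at ωB97M-V/def2-TZVP//B3LYP-D3(BJ)/def2-SVP in the gas phase. The next kind is the free energy, where the calculation finds a barrier of 26.4 kcal/mol in free energy (harmonic, 1 atm) above the separated molecules at ωB97M-V/def2-TZVP//B3LYP-D3(BJ)/def2-SVP in the gas phase. Treating the low modes after Grimme yields a barrier of 26.8 kcal/mol in free energy (low modes after Grimme, 1 atm) above the separated molecules at ωB97M-V/def2-TZVP//B3LYP-D3(BJ)/def2-SVP in the gas phase. The standard state of a free energy fixes the reference concentration of every species, and for dissolved molecules the usual choice is one mole per litre in place of the pressure of an ideal gas. With that choice and the harmonic treatment, the step has a barrier of 24.5 kcal/mol in free energy (harmonic, 1 M) above the separated molecules at ωB97M-V/def2-TZVP//B3LYP-D3(BJ)/def2-SVP in the gas phase.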